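Start with the groups at the reacting atoms, as the drawing gives them: `C[C:8](C(O)[CH:9]([OH:3])[CH:1]=O)=[O:6]>>C[C:8](C(O)[CH:9]=[O:3])([OH:6])[CH:1]=O`. This step is classed by the bonds that change in it: a carbon-carbon bond forms, a hydrogen-oxygen bond forms, a carbon-carbon bond breaks, a hydrogen-oxygen bond breaks, a carbon-oxygen single bond becomes a double bond and a carbon-oxygen double bond becomes a single bond; the other members are steps that start from one molecule, taken from two public data sets and computed anew, that share this pattern. In the steps of one class the same bonds change and the same ones share an atom; the members have at most 10 non-hydrogen atoms.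

What is the reactant? You have a chain of five carbons with a ketone towards one end and an aldehyde at the other. C8 is the ketone carbon, double-bonded to O6 and carrying the methyl group. C9 is a secondary alcohol carbon, carrying the hydroxyl group O3-H3, one hydrogen and the aldehyde carbon. C1 is that aldehyde carbon, with one hydrogen and a doubly bonded oxygen. Between C8 and C9 stands a carbon with a hydroxyl group of its own.

Which bonds change? C1-C9 breaks and C8-C1 forms: the formyl group passes from C9 to C8. In the same step, O3-H3 breaks and O6-H3 forms: H3 passes from O3 to O6. C9-O3 rises to a double bond and C8-O6 drops to a single bond. And the ring? At the saddle point, the reacting atoms C8, C1, C9, O3, H3 and O6 form a ring of six atoms. What is new in the product? C8 bears the methyl group, the formyl group and a hydroxyl group, and C9 is a new aldehyde carbon.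

Electronic energies in the gas phase, barriers from the minimum at the reactant end of the path; both levels on geometries from B3LYP-D3(BJ)/def2-SVP. This step's barrier is 57.2 kcal/mol at B3LYP/def2-SVP and 56.2 kcal/mol at B3LYP-D3(BJ)/def2-SVP: it moves by -1.0 kcal/mol. For that change the class's median is -0.9 kcal/mol over 178 steps computed alike; eight of ten lie between -1.9 kcal/mol and 0.0 kcal/mol; this step lies inside that span. The class moves by -0.9 kcal/mol in the median, by less than its allowance; on a single step the median may help or not; the barrier at B3LYP-D3(BJ)/def2-SVP of a next step computed alike is estimated by its barrier at B3LYP/def2-SVP with the class's median added, give or take 1.0 kcal/mol: eight of ten or more of the counted steps lay inside. With nothing added this step's barrier at B3LYP/def2-SVP lies 1.0 kcal/mol from the one at B3LYP-D3(BJ)/def2-SVP; the class's median brings it to 56.3 kcal/mol, which is 0.1 kcal/mol off: within the allowance. This step is one of the 178 steps counted.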